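What can be read off the drawing before any number is trusted? The first reactant, `C[CH:9]=[C:6]=[CH:7][OH:4]`, is an allene: C6 stands in the middle, doubly bonded to C9 on one side and to C7 on the other. C9 bears a methyl group and a hydrogen; C7 bears a hydrogen and the hydroxyl oxygen O4. The second reactant, `C[C:2](=O)[OH:8]`, is acetic acid, whose carbonyl carbon C2 holds a methyl group, the carbonyl oxygen and the hydroxyl oxygen O8.

The products are `C[C:2](=O)[OH:4]` and `C[CH:9]([C:6]#[CH:7])[OH:8]`. Acetic acid comes back, but with O4 on C2, and O8 now sits on C9 of an alkynol. So two hydroxyl groups are exchanged: C9-O8 forms and C2-O4 forms, while C7-O4 breaks and O8-C2 breaks. In the carbon chain C9-C6 drops to a single bond, and the drawn double bond between C6 and C7 is a triple bond in the product. The reacting atoms C9, C6, C7, O4, C2 and O8 close a ring of six at the transition state.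

What has to be known next is whose numbers these are.

The energies are electronic energies at B3LYP-D3/TZVP in the gas phase, each side as the set optimised it, each molecule on its own: the energies and the saddle point come from the RGD1 data set, which assigned the saddle point to this reaction with a trained classifier and reports no path followed from it at a DFT level. Ours are the bond orders (Wiberg, IAO basis) and the IAO charges, at B3LYP-D3(BJ)/def2-SVP on the set's geometries.

How long are the four carbon-oxygen contacts in that ring? The optimised saddle point has lengths of 1.87 Å for C9-O8 and 1.76 Å for C2-O4 and 1.95 Å for C7-O4 and 1.67 Å for O8-C2 at the transition state. Lengths of unlike bonds say little on their own, and the sceptic asks for shares of change. For the two new bonds, C9-O8 and C2-O4 are about equally far along at the transition state. How does the bond that O4 gives up compare with the one it takes on? Here at the transition state, C7-O4 is further along than C2-O4. For the four as a group, on average the four forming and breaking bonds stand at 51% of their change in bond order at the transition state.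

Has the carbon chain responded as well? The allene carbons show a C9-C6 bond order of 1.33 and a C6-C7 bond order of 2.37.

Does the saddle point lean to one side? By the computed bond orders, the transition state is central.

How high does such an exchange of two hydroxyl groups stand? The calculation gives a barrier above the separate reactants that comes to 65.9 kcal/mol. How do the two sides compare? Between them lies a 5.5 kcal/mol reaction energy. For the way back there remains a 60.4 kcal/mol reverse barrier above the separate products.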